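Start with the drawing: `O=[N+]([O-])[C:5]1=[CH:2][CH2:3][S:4](=O)(=O)[CH2:10][CH:7]=[CH:1]1>>O=[N+]([O-])/[C:5]([CH:2]=[CH2:3])=[CH:1]/[CH:7]=[CH2:10].O=[S:4]=O`. The ring has seven atoms. The nitro group sits on C5, a ring carbon joined by a double bond to C2 and by a single bond to C1. The sulfur S4 carries two oxygens and stands between two methylene ends, C3 and C10. Neither of those methylene carbons carries the nitro group. As drawn, from left to right, this step is a cheletropic loss of sulfur dioxide from a 2,7-dihydrothiepine 1,1-dioxide to a hexa-1,3,5-triene whose middle double bond is cis along the chain. Reading the two sides against each other, C3-S4 and C10-S4 break. C3-C2 and C7-C10 each rise to a double bond. C5-C1 rises to a double bond as well, and C2-C5 and C1-C7 each drop to a single bond.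

The forecaster reasoned that two strong carbon-sulfur bonds would break for nothing more than regained conjugation. It expected a barrier to come from that trade. For the overall energy, the forecaster mistakenly reasoned that two bonds to sulfur would be exchanged for two pi bonds, when the net gain is only one pi bond. It expected help from stronger sulfur-oxygen bonds in free sulfur dioxide and from the release of the puckered seven-membered ring. The conjugated triene with its nitro group should help too. The forecaster still expected the step to end slightly above the reactant in electronic energy.

How high is the climb? Barriers are counted from the reactant at its lowest located minimum; unless something else is named they are given in electronic energy, in the gas phase, at ωB97M-V/def2-TZVP//B3LYP-D3(BJ)/def2-SVP. For this saddle point the calculation gives a barrier of 36.6 kcal/mol in electronic energy above the reactant at its lowest located minimum at ωB97M-V/def2-TZVP//B3LYP-D3(BJ)/def2-SVP in the gas phase. The blind forecast of 30.0 kcal/mol for the barrier in electronic energy above the reactant at its lowest located minimum at ωB97M-V/def2-TZVP//B3LYP-D3(BJ)/def2-SVP in the gas phase was 6.6 kcal/mol too low.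

Now for the method. Keeping the geometries fixed, the barrier in electronic energy above the reactant at its lowest located minimum in the gas phase, always with the saddle point and the minima on both sides as optimised at B3LYP-D3(BJ)/def2-SVP, comes to 19.8 kcal/mol at B3LYP-D3(BJ)/def2-SVP, 33.7 kcal/mol at M06-2X/def2-TZVP, 28.4 kcal/mol at PBE0-D3(BJ)/def2-SVP, 33.7 kcal/mol at PBE0-D3(BJ)/def2-TZVP and 36.6 kcal/mol at ωB97M-V/def2-TZVP. Set against the geometry's own level, going from B3LYP-D3(BJ)/def2-SVP to PBE0-D3(BJ)/def2-SVP//B3LYP-D3(BJ)/def2-SVP, in electronic energy in the gas phase, raises the barrier, counted from the reactant at its lowest located minimum, by 8.6 kcal/mol. The next comparison has the same starting point: going from B3LYP-D3(BJ)/def2-SVP to PBE0-D3(BJ)/def2-TZVP//B3LYP-D3(BJ)/def2-SVP, in electronic energy in the gas phase, raises the barrier, counted from the reactant at its lowest located minimum, by 13.9 kcal/mol. A third comparison completes the set: going from B3LYP-D3(BJ)/def2-SVP to M06-2X/def2-TZVP//B3LYP-D3(BJ)/def2-SVP, in electronic energy in the gas phase, raises the barrier, counted from the reactant at its lowest located minimum, by 13.9 kcal/mol.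

Solvent comes last. With a continuum around the molecule, going from the gas phase to a conductor-like polarizable continuum model of acetonitrile at B3LYP-D3(BJ)/def2-SVP, in electronic energy, raises the barrier, counted from the reactant at its lowest located minimum, by 1.8 kcal/mol. With a second model of that solvent, going from the gas phase to the SMD (solvation model based on density) continuum model of acetonitrile at B3LYP-D3(BJ)/def2-SVP, in electronic energy, raises the barrier, counted from the reactant at its lowest located minimum, by 1.9 kcal/mol. For the other solvent on hand, going from the gas phase to the SMD (solvation model based on density) continuum model of toluene at B3LYP-D3(BJ)/def2-SVP, in electronic energy, moves the barrier, counted from the reactant at its lowest located minimum, by 0.8 kcal/mol, which counts as about the same.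

Where does the step lead? The step has a 20.8 kcal/mol reaction energy in electronic energy between the minima at the two ends of the path at ωB97M-V/def2-TZVP//B3LYP-D3(BJ)/def2-SVP in the gas phase. The calculation also has an 8.8 kcal/mol reaction energy in electronic energy between the minima at the two ends of the path at B3LYP-D3(BJ)/def2-SVP in the gas phase. It further shows a 21.0 kcal/mol reaction energy in electronic energy between the separate, relaxed molecules of the two sides at ωB97M-V/def2-TZVP//B3LYP-D3(BJ)/def2-SVP in the gas phase. The blind forecast of 4.0 kcal/mol for the reaction energy in electronic energy between the separate, relaxed molecules of the two sides at ωB97M-V/def2-TZVP//B3LYP-D3(BJ)/def2-SVP in the gas phase was 17.0 kcal/mol too low.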